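`C[CH2:9][c:8]1ncn[cH:5][c:6]1-[c:1]1[n:7](c2c([n:3]1)cc(c(F)c2)F)C1C[CH2:2]1`

The part that moves is the single bond C6-C1, which joins a pyrimidine ring to a benzimidazole: `C[CH2:9][c:8]1ncn[cH:5][c:6]1-[c:1]1[n:7](c2c([n:3]1)cc(c(F)c2)F)C1C[CH2:2]1`. The motion is a rotation about the bond between two aromatic rings, through the flat form. You asked how much energy it takes to carry these two rings past each other, and the drawing holds the start of the answer. OrbMol v2 (a neural network potential) yielded both geometries and energies. Look first at the four atoms that flank the bond. Around C6-C1, C5 bears a hydrogen, C8 bears a methylene carbon, N3 is bare and N7 bears a branched alkyl carbon. That methylene carbon belongs to an ethyl group and holds H9, H2 sits on a carbon of the three-membered ring on N7 that is not attached to N7, and two fluorine atoms sit on the benzene ring, away from the bond. Going through the plane brings C8 past N3 and C5 past N7.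

The forecaster looked at the drawing and gave each ring one demanding flank and one mild one. It reasoned that this passage kept the ethyl group and the cyclopropyl ring on opposite sides, which made it the easier of the two ways through, since the alternative forced those groups against each other. Even this route looked strained to the forecaster, with the ethyl methylene crowding the lone pair of N3 and H5 running into H2, until the central bond angles had to splay outward and the rings had to buckle a little. It judged that overlap between two electron-poor rings was too weak to pay for that crowding, and it pictured a strongly twisted resting form. It started from a simple phenyl benzimidazole with an alkyl group on nitrogen, which already twists, and added the ethyl group to push the angle further. It stopped short of perpendicular, reasoning that some overlap survived and that the two groups could turn away. For the barrier it counted two moderate contacts, partly paid back by regained overlap and a mild attraction between the polarised H5 and its surroundings.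

The potential was built to copy ωB97M-V with def2-TZVPD. Begin with the geometry, taken point by point along the path. The angle between the two ring planes reads 13° in the transition structure, against about 50° in the first minimum and about 70° in the second minimum. For the twist at the start the forecast was 58°, about 8° too wide. The torsion angle C8-C6-C1-N7 measures 164° at the saddle. Then come the atoms that meet, with H9 to follow on the ethyl side and H2 on the ring side. Where C8 passes N3, the nearest approach is H9···N3 at 2.30 Å, and where C5 passes N7, H5···H2 closes to 2.27 Å at the saddle point. Look next at the atoms around the bond itself. The angle C6-C1-N3 goes from 125° in the first minimum to 122° at the transition state and to 124° in the second minimum. C6-C1 moves from 1.47 Å through 1.48 Å in the transition state to 1.47 Å. Now for your number. Gas-phase electronic energy is meant, measured from the starting form. The turn carries a barrier of 7.3 kcal/mol. The barrier belongs to one initial conformer. The step ends 1.0 kcal/mol above its start, and the same path carries a return barrier of 6.3 kcal/mol. For the barrier the forecast came to 6.5 kcal/mol, 0.8 kcal/mol too low. Keep one limit in mind, as every figure here belongs to the passage with C8 beside N3. A second flat form, C8 beside N7, was left out.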